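`CS[C:4](=[S:5])[O:2][c:1]1ccccc1-c1ccncc1`

Start with O2 in the reactant. This oxygen holds two carbons: C1, a carbon of a benzene ring, and C4. Besides O2, C4 carries a methylthio group and, by a double bond, the sulfur S5. The ring carbon next to C1 bears a pyridine ring, joined through the carbon opposite the ring nitrogen. C1, O2, C4 and S5 form an open chain in that order, and S5 stands at its free end. The reaction as drawn is `CS[C:4](=[S:5])[O:2][c:1]1ccccc1-c1ccncc1>>CS[C:4]([S:5][c:1]1ccccc1-c1ccncc1)=[O:2]`.

As drawn, from left to right, this step is a 1,3 shift of an aryl group from oxygen to sulfur in O-aryl thiono compounds.

Reading the two sides against each other, C1-S5 is the new bond and C1-O2 breaks. On the drawing, O2-C4 rises to a double bond and C4-S5 drops to a single bond. On the product side S5 bears both C1 and C4, and O2 stands on C4 alone. The methylthio group stays on C4, and both rings keep their atoms as drawn. What the drawing leaves open is how the two bonds at C1 look along the path, where the transition state lies and how high it stands.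

What follows is electronic energy at B3LYP-D3(BJ)/def2-SVP in the gas phase, with each barrier counted from the minimum at the reactant end of the path, wherever nothing else is named. Bond orders are Wiberg bond orders in the IAO basis.

How far apart do S5 and C1 stand near the start of the stretch in which the bonds change, and how long is C1-O2 there? 4% into the stretch of the path in which the bonds change, the electronic energy at B3LYP-D3(BJ)/def2-SVP in the gas phase stands at 18.8 kcal/mol above the minimum at the reactant end of the path; C1-S5 is 2.60 Å long (bond order 0.07), C1-O2 is 1.48 Å long (0.88).

Where does the transition state lie? The transition state is reached at 48% of the stretch of the path in which the bonds change.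

Is that place early, central or late, going by the two bonds at C1? Early or late is judged here by the bond orders: on average the two forming and breaking bonds have come 54% of their way at the transition state (early under 40%, late over 60%), which makes it central; the place on the way, in per cent of the stretch, is a second measure. The path has a single stage.

How high is the transition state? The calculation arrives at a barrier that comes to 41.6 kcal/mol above the minimum at the reactant end of the path, in electronic energy at B3LYP-D3(BJ)/def2-SVP in the gas phase. Next to it stands a barrier that comes to 43.3 kcal/mol above the minimum at the reactant end of the path, in electronic energy at ωB97M-V/def2-TZVP//B3LYP-D3(BJ)/def2-SVP in the gas phase.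

What do C1-S5 and C1-O2 look like towards the close of the stretch? 97% into the stretch of the path in which the bonds change, the electronic energy at B3LYP-D3(BJ)/def2-SVP in the gas phase stands at 15.7 kcal/mol above the minimum at the reactant end of the path; C1-S5 is 1.99 Å long (bond order 0.94), C1-O2 is 2.30 Å long (0.03).

The path goes on beyond the point at 97% of that stretch: the energy there is still 28.1 kcal/mol above the minimum at the product end of the path. The calculation gives a reaction energy of -12.4 kcal/mol between the minima at the two ends of the path, in electronic energy at B3LYP-D3(BJ)/def2-SVP in the gas phase.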